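`CC(=O)/[CH:6]=[N+:7](/C)[O-:8].CC/[CH:9]=[CH:5]/C`

Start with the ring of five atoms in which the bonds change: C6, N7, O8, C5 and C9. Here is the step as drawn: `CC(=O)/[CH:6]=[N+:7](/C)[O-:8].CC/[CH:9]=[CH:5]/C>>CC[C@H:9]1[C@@H:6](C(C)=O)[N:7](C)[O:8][C@@H:5]1C`.

The step drawn here, read from left to right, is a 1,3-dipolar cycloaddition of a nitrone to an alkene.

What do you see on the left? In the first partner, C6 carries a hydrogen and an acetyl group, and it is double-bonded to N7. N7 also bears a methyl group and is bonded to O8. In the second partner, C9 and C5 share the double bond; C9 carries an ethyl group and C5 a methyl group. And on the right? Now the five atoms are closed into a ring: C6 is bonded to C9, C9 to C5, C5 to O8, O8 to N7, and N7 back to C6. The ethyl group stays on C9, the methyl group on C5 and the acetyl group on C6.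

Which bonds change, then? Two bonds form, C6-C9 and O8-C5. C6-N7 drops to a single bond, and C9-C5 drops to a single bond. Note which ends meet: the alkene carbon with the ethyl group goes to C6, and the alkene carbon with the methyl group goes to O8. The transition state on this path is endo, with methyl as the reference group on the alkene, and s-trans at the carbonyl group on C6.

Now walk along the path with me. Two conventions come in at this point. Here the level is B3LYP-D3(BJ)/def2-SVP in the gas phase, energies are told in electronic energy and a barrier is measured from the complex of the two partners, save where something else is named. The bond orders are of Wiberg's kind, in the IAO basis and the charges are IAO charges.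

Put your eye on the two new bonds, C6-C9 and O8-C5. 2% of the way along the stretch of the path in which the bonds change, the electronic energy at B3LYP-D3(BJ)/def2-SVP in the gas phase lies 7.5 kcal/mol above the complex of the two partners; C6-C9 measures 2.77 Å (bond order 0.05), O8-C5 measures 2.56 Å (0.06).

Where does the transition state lie? The transition state lies at 51% of the stretch of the path in which the bonds change.

How high is it? The calculation gives an 18.3 kcal/mol barrier above the complex of the two partners, in electronic energy at B3LYP-D3(BJ)/def2-SVP in the gas phase. Beside it stands a 21.6 kcal/mol barrier above the complex of the two partners, in electronic energy at ωB97M-V/def2-TZVP//B3LYP-D3(BJ)/def2-SVP in the gas phase.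

How far have the bond changes come there? Judged by how far the bond changes have come at the transition state, 39% on average (under 40% early, over 60% late), the transition state is early; the per cent of the stretch says where it lies on the way, which is another measure.

Which of the two new bonds has come further at that point? O8-C5 and C6-C9 are about equally far along at the transition state.

And over the whole stretch, do C6-C9 and O8-C5 change one after the other, or together? Along the path O8-C5 and C6-C9 change together. Take each bond in turn: C6-C9 has made half of its change by 59% of the stretch of the path in which the bonds change, and O8-C5 has made half of its change by 58% of that stretch. The path runs in one stage.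

Now look at C6-C9 and O8-C5 once again, on the product side of the saddle point. 73% of the way along the stretch of the path in which the bonds change, the electronic energy at B3LYP-D3(BJ)/def2-SVP in the gas phase lies 11.5 kcal/mol above the complex of the two partners; C6-C9 measures 1.97 Å (bond order 0.67), O8-C5 measures 1.82 Å (0.65).

The point at 73% of that stretch is not the path's end: its energy stands 30.5 kcal/mol above the minimum at the product end of the path. The calculation gives a reaction energy that comes to -19.0 kcal/mol between the minima at the two ends of the path, in electronic energy at B3LYP-D3(BJ)/def2-SVP in the gas phase.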